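I look at the groups first, on this drawing: `CO[c:7]1[cH:1][cH:5]oc(=O)[cH:2]1.C[C:4]#[CH:3]>>CO[C:7]1=[CH:1][C@H:5]2OC(=O)[C@@H:2]1[CH:3]=[C:4]2C`. The pyrone is a six-membered ring. A methoxy group sits on C7, and C7 is bonded to both C1 and C2. C2 stands next to the ring carbonyl carbon. C5 carries the ring oxygen. On the alkyne, C4 carries the methyl group and C3 carries a hydrogen. I commit to the bonds next. Two bonds form: C2-C3 and C5-C4. C7-C1 rises to a double bond, C1-C5 and C2-C7 drop to single bonds, and C3-C4 drops from a triple to a double bond.

The step drawn here, read from left to right, is a Diels-Alder reaction of a 2-pyrone with an alkyne.

What height should I look for? The forecaster reasoned that the methoxy group would raise the diene's reactivity toward electron-poor partners. It reasoned that the unactivated alkyne would give only a weak electronic match. The forecaster thought the ester group would partly cancel the methoxy push. The linear alkyne carbons would also have to bend. The forecaster concluded that the barrier would get no help from two poorly polarized partners.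

Now the energy of the whole step. The forecaster reasoned that turning two pi bonds into two sigma bonds would release energy. It reasoned that losing the stabilization of the pyrone ring would pull that back. The forecaster assumed the bridged adduct would pay a further cost. It expected a net release of energy after those costs.

Time for numbers. What follows is electronic energy at ωB97M-V/def2-TZVP on geometries from B3LYP-D3(BJ)/def2-SVP in the gas phase wherever nothing else is named, with each barrier counted from the separated molecules. The saddle point stands at a 29.6 kcal/mol barrier in electronic energy above the separated molecules at ωB97M-V/def2-TZVP//B3LYP-D3(BJ)/def2-SVP in the gas phase. On the barrier height, the blind forecast of 28.0 kcal/mol for the barrier in electronic energy above the separated molecules at ωB97M-V/def2-TZVP//B3LYP-D3(BJ)/def2-SVP in the gas phase was 1.6 kcal/mol too low, which counts as a hit.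

I go through the kinds of energy in turn. Adding zero-point energy brings me to a 30.6 kcal/mol barrier in electronic energy with zero-point energy above the separated molecules at ωB97M-V/def2-TZVP//B3LYP-D3(BJ)/def2-SVP in the gas phase. Enthalpy comes in as a 29.9 kcal/mol barrier in enthalpy above the separated molecules at ωB97M-V/def2-TZVP//B3LYP-D3(BJ)/def2-SVP in the gas phase. Free energy is the next stop, with a 42.2 kcal/mol barrier in free energy (harmonic, 1 atm) above the separated molecules at ωB97M-V/def2-TZVP//B3LYP-D3(BJ)/def2-SVP in the gas phase.

Grimme's treatment of low modes places each vibration's entropy between that of a harmonic oscillator and that of a free rotor, the softer the vibration the closer to the rotor, while zero-point energy and enthalpy stay harmonic. That treatment yields a 42.5 kcal/mol barrier in free energy (low modes after Grimme, 1 atm) above the separated molecules at ωB97M-V/def2-TZVP//B3LYP-D3(BJ)/def2-SVP in the gas phase. Now I change the standard state. The harmonic treatment then yields a 40.3 kcal/mol barrier in free energy (harmonic, 1 M) above the separated molecules at ωB97M-V/def2-TZVP//B3LYP-D3(BJ)/def2-SVP in the gas phase. The low-mode treatment yields a 40.6 kcal/mol barrier in free energy (low modes after Grimme, 1 M) above the separated molecules at ωB97M-V/def2-TZVP//B3LYP-D3(BJ)/def2-SVP in the gas phase.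

Up to now every count has started from the separated molecules. I move the start to the complex of the two partners. The calculation there has a 33.6 kcal/mol barrier in electronic energy above the complex of the two partners at ωB97M-V/def2-TZVP//B3LYP-D3(BJ)/def2-SVP in the gas phase. The same start in free energy carries a 36.8 kcal/mol barrier in free energy (harmonic, 1 atm) above the complex of the two partners at ωB97M-V/def2-TZVP//B3LYP-D3(BJ)/def2-SVP in the gas phase. How far apart do the two zeros lie? Counted from the complex of the two partners the barrier in electronic energy at B3LYP-D3(BJ)/def2-SVP in the gas phase is 5.4 kcal/mol higher than counted from the separated molecules. Keep basis-set superposition in mind: with a double-zeta basis, partners that sit close use each other's basis functions, so the complex and the saddle point both come out a few kcal/mol too low relative to the separated molecules.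

Last, where does the step lead? The path ends with a -26.6 kcal/mol reaction energy in electronic energy between the minima at the two ends of the path at ωB97M-V/def2-TZVP//B3LYP-D3(BJ)/def2-SVP in the gas phase. The geometry method gives a -24.1 kcal/mol reaction energy in electronic energy between the minima at the two ends of the path at B3LYP-D3(BJ)/def2-SVP in the gas phase. The relaxed molecules show a -35.3 kcal/mol reaction energy in electronic energy between the separate, relaxed molecules of the two sides at ωB97M-V/def2-TZVP//B3LYP-D3(BJ)/def2-SVP in the gas phase. The blind forecast of -20.0 kcal/mol for the reaction energy in electronic energy between the separate, relaxed molecules of the two sides at ωB97M-V/def2-TZVP//B3LYP-D3(BJ)/def2-SVP in the gas phase was 15.3 kcal/mol too high.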